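What could the forecaster see, and what not? It saw the drawn structures, the list of bonds that change, and the question put to it. It saw no energy, no length and no bond order from any calculation. The drawn reaction is `C[Si](C)(C)[N:4]=[N+:6]=[N-:1].C[C:2](C#N)=[CH2:7]>>C[Si](C)(C)[N:4]1[N:6]=[N:1][CH2:7][C@@:2]1(C)C#N`. To fix the names, partner A is `C[Si](C)(C)[N:4]=[N+:6]=[N-:1]`, which bears N1, N4 and N6, and partner B is `[CH2:7]=[C:2](C)C#N`, which bears C2 and C7. In partner A the three nitrogen atoms stand in a chain, with the trimethylsilyl group on N4 and with N1 at the open end. In partner B the atom C2 carries a methyl group and a cyano group, while C7 is a plain methylene end. The product is a ring of five atoms as drawn, closed by two new bonds: N4-C2 forms and N1-C7 forms.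

The forecaster reasoned that the cyano group would pull electron density out of the double bond and that C7 should therefore be the electrophilic site. It reasoned, mistakenly, that the silyl group would make the far nitrogen N1 the nucleophilic atom of the chain (in an azide the nucleophilic end is the substituted nitrogen, here N4). From this the forecaster expected N1-C7 to be the closer contact at the transition state and N4-C2 to be the longer one. The forecaster thought that the fully substituted C2, with its methyl group, would keep the silylated N4 at a distance. For the barrier, the forecaster expected the cyano group to help and the methyl group to cost something. It reasoned that counting from the complex of the two partners would add the energy of association that must be repaid. The forecaster judged that both new bonds would still be long at the saddle point, so that the transition state should lie midway along the path.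

What has to be known first? Whether there is one saddle point to speak of at all. In the calculation, the path has a single stage, and the reacting atoms form a ring of five atoms at its transition state.

How long are the two contacts there? The optimised saddle point has N4-C2 at 2.15 Å at the transition state. On this distance, the forecast of 2.42 Å for N4-C2 came out 0.27 Å too long. The other contact is found as N1-C7 at 1.97 Å. The forecast of 2.12 Å for N1-C7 came out 0.15 Å too long, which counts as a hit. For scale, the finished ring has N4-C2 at 1.48 Å at the product end of the path and N1-C7 at 1.47 Å.

A length alone does not tell how much of a bond is there, and a second measure is needed. As a convention, charges are IAO charges and bond orders are Wiberg bond orders in the IAO basis, at B3LYP-D3(BJ)/def2-SVP. By that measure, the bond order of N1-C7 at the transition state, 0.48, is larger than that of N4-C2, 0.33. The bonds already present in the two partners answer as well: the saddle point shows N4-N6 with a bond order of 1.49 at the transition state, N6-N1 with a bond order of 2.01 and C2-C7 with a bond order of 1.40. How far along the path does that place the structure? Counted as a share, N4-C2 has made 35% of its change in bond order, and N1-C7 has made 47% of its change in bond order. The same analysis yields a synchronicity of 0.85 at the transition state, and on average the two forming bonds stand at 41% of their change in bond order at the transition state. Concerning the place of the saddle point, the blind forecast that the transition state would be central holds: the transition state is central.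

Now the energies, and before any of them the question of what is being counted. Here what follows is electronic energy with zero-point energy at B3LYP-D3(BJ)/def2-TZVP on geometries from B3LYP-D3(BJ)/def2-SVP in the gas phase wherever nothing else is named, with each barrier counted from the complex of the two partners. What does it cost to bring each partner into the shape it has at the saddle point, and what comes back from their contact? In that decomposition, the 26.6 kcal/mol of electronic energy to distort partner A, the 11.2 kcal/mol of electronic energy to distort partner B and the electronic interaction energy of -23.4 kcal/mol between them add up to the barrier of 14.4 kcal/mol in electronic energy above the separated molecules at B3LYP-D3(BJ)/def2-SVP in the gas phase. Does a surrounding medium matter? According to the continuum models, going from the gas phase to a conductor-like polarizable continuum model of toluene at B3LYP-D3(BJ)/def2-SVP, in electronic energy, raises the barrier, counted from the separated molecules, by 1.3 kcal/mol, and going from the gas phase to a conductor-like polarizable continuum model of acetonitrile at B3LYP-D3(BJ)/def2-SVP, in electronic energy, raises the barrier, counted from the separated molecules, by 2.3 kcal/mol. Where does the path end? The ring closure comes with a reaction energy in electronic energy with zero-point energy between the minima at the two ends of the path at B3LYP-D3(BJ)/def2-TZVP//B3LYP-D3(BJ)/def2-SVP in the gas phase that comes to -1.8 kcal/mol. How much hangs on the functional? One other functional returns a 29.3 kcal/mol barrier in electronic energy with zero-point energy above the complex of the two partners at M06-2X/def2-TZVP//B3LYP-D3(BJ)/def2-SVP in the gas phase. A second one returns a 24.2 kcal/mol barrier in electronic energy with zero-point energy above the complex of the two partners at PBE0-D3(BJ)/def2-TZVP//B3LYP-D3(BJ)/def2-SVP in the gas phase. The climb to the saddle point comes out as a 26.2 kcal/mol barrier in electronic energy with zero-point energy above the complex of the two partners at B3LYP-D3(BJ)/def2-TZVP//B3LYP-D3(BJ)/def2-SVP in the gas phase. Set against that number, the blind forecast of 20.0 kcal/mol for the barrier in electronic energy with zero-point energy above the complex of the two partners at B3LYP-D3(BJ)/def2-TZVP//B3LYP-D3(BJ)/def2-SVP in the gas phase came out 6.2 kcal/mol too low. For steps of this kind the more reliable ωB97M-V/def2-TZVP puts the reaction energy about 11 kcal/mol lower than B3LYP-D3(BJ)/def2-TZVP does, which would make it about -13 kcal/mol with zero-point energy for this step.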